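How high is the barrier to opening a small sulfur ring when the carbon that lets go of sulfur carries an isopropoxy group, and how high when it carries a trifluoromethoxy group in its place?

The first case is drawn as `CC(C)O[C@@H:6]1[C:5](C)=[CH:9][S:7]1>>CC(C)O/[CH:6]=[C:5](\C)[CH:9]=[S:7]`, the second as `C[C:5]1=[CH:9][S:7][C@H:6]1OC(F)(F)F>>C/[C:5]([CH:9]=[S:7])=[CH:6]\OC(F)(F)F`. Each reactant is a four-membered ring of three carbons and one sulfur. In both, S7 is bonded to C6 and to C9, C9 and C5 share the ring double bond, and C5 carries a methyl group. Opening the ring breaks one bond, S7-C6. Along the way S7-C9 rises to a double bond, C5-C6 rises to a double bond and C9-C5 drops to a single bond, leaving an open chain that ends in a carbon-sulfur double bond.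

The change sits directly on a reacting atom: the varied group stands, through its oxygen, on C6, which loses its bond to S7. Nothing else differs between the two molecules. Three things are open. How high is each barrier? What does each saddle point look like at the bond that breaks? And where does each opening end?

For the energies that come next, unless something else is named, barriers are counted from the reactant at its lowest located minimum and given in electronic energy, in the gas phase, at ωB97M-V/def2-TZVP//B3LYP-D3(BJ)/def2-SVP. For the exchange at C6, from the isopropoxy member to the trifluoromethoxy member the barrier in electronic energy above the reactant at its lowest located minimum at ωB97M-V/def2-TZVP//B3LYP-D3(BJ)/def2-SVP in the gas phase goes up by 8.0 kcal/mol, from 14.4 kcal/mol to 22.4 kcal/mol.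

The transition states come next. The varied group stands on C6. The bond to look at next is S7-C6. How long is it at each saddle point? The optimised structures have S7-C6 measuring 2.47 Å at the transition state of the isopropoxy member and S7-C6 measuring 2.44 Å at the transition state of the trifluoromethoxy member.

Lengths give one view of this bond, and bond orders give another. Here, bond orders are Wiberg bond orders in the IAO basis, at B3LYP-D3(BJ)/def2-SVP. How far has S7-C6 come at each saddle point? In the calculation, the share of its change in bond order that S7-C6 has made at the transition state of the isopropoxy member, 52%, and that at the transition state of the trifluoromethoxy member, 50%, are about the same. Placed on the path, the transition state is central in both members.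

The remaining question is where each opening ends, with the chain formed. The reaction energy in electronic energy between the reactant and the product, each at its lowest located minimum at ωB97M-V/def2-TZVP//B3LYP-D3(BJ)/def2-SVP in the gas phase for the trifluoromethoxy member, -5.3 kcal/mol, is higher than that for the isopropoxy member, -9.6 kcal/mol.

A second pair of barriers closes the comparison: the barrier in electronic energy above the reactant at its lowest located minimum at B3LYP-D3(BJ)/def2-SVP in the gas phase for the trifluoromethoxy member, 16.3 kcal/mol, is higher than that for the isopropoxy member, 8.8 kcal/mol.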